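Read from the structures of `CC(C)C/[N:3]=[C:2](\C)[N:7]=[N+:1]=[N-:6]>>CC(C)C[n:3]1[c:2](C)[n:7][n:1][n:6]1`, the nitrogen N3 carries an isobutyl group through its methylene carbon and is doubly bonded to C2. C2 carries a methyl group and the azide chain, which runs from N7 through N1 to the terminal N6. On the right of the drawing, the isobutyl group stays on N3 and the methyl group stays on C2, and the five atoms N3, C2, N7, N1 and N6 make up a five-membered ring. N3-N6 is the bond that forms.

The step drawn here, read from left to right, is an azide-tetrazole ring closure.

The saddle point and the minima on both sides were optimised at B3LYP-D3(BJ)/def2-SVP, and each further level in this discussion is a single point on those geometries. How high is the barrier to closing N3-N6 at the geometry's own level, and what is the reaction energy there? What do the other levels give for this same saddle point, and how far does each barrier stand from the value at the geometry's own level?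

The level is B3LYP-D3(BJ)/def2-SVP in the gas phase and the energies are given in electronic energy, unless something else is named; a barrier is counted from the reactant at its lowest located minimum. The calculation gives a 13.7 kcal/mol barrier in electronic energy above the reactant at its lowest located minimum at B3LYP-D3(BJ)/def2-SVP in the gas phase. Beside it stands a -17.5 kcal/mol reaction energy in electronic energy between the separate, relaxed molecules of the two sides at B3LYP-D3(BJ)/def2-SVP in the gas phase.

The same functional comes next, with another basis set. These single points yield a 14.0 kcal/mol barrier in electronic energy above the reactant at its lowest located minimum at B3LYP-D3(BJ)/def2-TZVP//B3LYP-D3(BJ)/def2-SVP in the gas phase. The two sides are then separated by a -16.6 kcal/mol reaction energy in electronic energy between the separate, relaxed molecules of the two sides at B3LYP-D3(BJ)/def2-TZVP//B3LYP-D3(BJ)/def2-SVP in the gas phase. In electronic energy in the gas phase, the change from B3LYP-D3(BJ)/def2-SVP to B3LYP-D3(BJ)/def2-TZVP//B3LYP-D3(BJ)/def2-SVP moves the barrier, counted from the reactant at its lowest located minimum, by 0.3 kcal/mol, which counts as about the same.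

Another functional follows, with two basis sets in turn. Its single points with the basis set named here yield a 14.8 kcal/mol barrier in electronic energy above the reactant at its lowest located minimum at M06-2X/6-31G(d)//B3LYP-D3(BJ)/def2-SVP in the gas phase. For the two sides, the calculation finds a -24.8 kcal/mol reaction energy in electronic energy between the separate, relaxed molecules of the two sides at M06-2X/6-31G(d)//B3LYP-D3(BJ)/def2-SVP in the gas phase. In electronic energy in the gas phase, the change from B3LYP-D3(BJ)/def2-SVP to M06-2X/6-31G(d)//B3LYP-D3(BJ)/def2-SVP raises the barrier, counted from the reactant at its lowest located minimum, by 1.1 kcal/mol.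

The second basis set with this functional brings a 17.1 kcal/mol barrier in electronic energy above the reactant at its lowest located minimum at M06-2X/def2-TZVP//B3LYP-D3(BJ)/def2-SVP in the gas phase. Next to that barrier comes a -20.9 kcal/mol reaction energy in electronic energy between the separate, relaxed molecules of the two sides at M06-2X/def2-TZVP//B3LYP-D3(BJ)/def2-SVP in the gas phase. In electronic energy in the gas phase, the change from B3LYP-D3(BJ)/def2-SVP to M06-2X/def2-TZVP//B3LYP-D3(BJ)/def2-SVP raises the barrier, counted from the reactant at its lowest located minimum, by 3.4 kcal/mol.

A third functional ends the series, with a single basis set. Its single points deliver a 14.2 kcal/mol barrier in electronic energy above the reactant at its lowest located minimum at PBE0-D3(BJ)/def2-TZVP//B3LYP-D3(BJ)/def2-SVP in the gas phase. The two sides stand apart by a -22.6 kcal/mol reaction energy in electronic energy between the separate, relaxed molecules of the two sides at PBE0-D3(BJ)/def2-TZVP//B3LYP-D3(BJ)/def2-SVP in the gas phase. In electronic energy in the gas phase, the change from B3LYP-D3(BJ)/def2-SVP to PBE0-D3(BJ)/def2-TZVP//B3LYP-D3(BJ)/def2-SVP moves the barrier, counted from the reactant at its lowest located minimum, by 0.5 kcal/mol, which counts as about the same.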